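Notes on the allyl transfer from boron to the fluorinated aldehyde.

On seeing the two structures the forecaster thought of a concerted allyl transfer across the carbonyl. To fix the atoms: partner A is `[CH2:9]=[CH:7][CH2:1][B:2]1OCCO1`, which bears C1, B2, C7 and C9, and partner B is `[O:6]=[CH:8]C(F)F`, which bears O6 and C8. C1 is the methylene end bonded to B2, C9 is the methylene end of the alkene, and C8 is the aldehyde carbon that carries the difluoromethyl group. B2 is part of a ring with two oxygens. Two bonds form, C9-C8 and B2-O6, and C1-B2 breaks. C7-C1 rises to a double bond, while C9-C7 and O6-C8 each drop to a single bond. The six atoms B2, C1, C7, C9, C8 and O6 make up the ring of the transition state, a boat.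

The forecaster pictured O6 reaching for the empty orbital on B2. It reasoned that the difluoromethyl group would pull electron density from the carbonyl. That group would also make the oxygen a somewhat poorer donor to boron, but the net effect should be a more reactive aldehyde. The forecaster expected a strongly downhill step, and that should push the transition state toward the reactant side. The ring on boron was thought to make B2 less Lewis acidic. O6 would have to approach fairly close before the boron-oxygen interaction grew strong. B2-O6 should still be the first bond to develop, and it should be partly formed at the saddle. C9-C8 was expected to trail it, and the boat should loosen that bond slightly through eclipsing of the ring atoms and poorer alignment of the alkene with the carbonyl. The forecaster judged that the boat would raise the barrier counted from the complex. The forecaster concluded that so exothermic an addition would reach its saddle early.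

Now the calculation. The new carbon-carbon bond comes up first. The optimised structure has C9-C8 at 2.37 Å at the transition state. The forecast of 2.25 Å for C9-C8 came out 0.12 Å too short, which counts as a hit. On the boron side, the same structure has B2-O6 at 1.61 Å. The forecast of 1.65 Å for B2-O6 came out 0.04 Å too long, which counts as a hit. For scale, next come C9-C8 at 1.54 Å at the product end of the path and B2-O6 at 1.35 Å. The bond that breaks starts from C1-B2 at 1.58 Å at the reactant end of the path and reaches C1-B2 at 1.71 Å at the transition state.

How far has each bond come? Lengths leave that open. A note on terms: the charges are IAO charges and the bond orders are of Wiberg's kind, in the IAO basis, at B3LYP-D3(BJ)/def2-SVP. The three bonds that form or break show a C9-C8 bond order of 0.25 at the transition state, a B2-O6 bond order of 0.62 and a C1-B2 bond order of 0.73. The other three bonds of the ring show a C7-C1 bond order of 1.17, a C9-C7 bond order of 1.64 and an O6-C8 bond order of 1.50. C9-C8 stands at 24% of its change in bond order, while B2-O6 stands at 55% of its change in bond order. C1-B2 stands at 22% of its change in bond order, and on average the three forming and breaking bonds stand at 34% of their change in bond order. The blind forecast that the transition state would be early holds: this is an early transition state. The path runs in one stage, with a synchronicity of 0.69 at the transition state. At the transition state, B2-O6 is further along than C9-C8, and along the path C1-B2 lags behind B2-O6.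

What passes between the two partners? Partner A has taken up 0.05 e of charge at the transition state, and partner B has given up 0.05 e of charge at the transition state. Two orbital levels come next: the HOMO of partner A at -6.7 eV at B3LYP-D3(BJ)/def2-SVP and the LUMO of partner B at -1.9 eV at B3LYP-D3(BJ)/def2-SVP. The gap from the HOMO of partner B to the LUMO of partner A at B3LYP-D3(BJ)/def2-SVP, 8.4 eV, is larger than the gap from the HOMO of partner A to the LUMO of partner B at B3LYP-D3(BJ)/def2-SVP, 4.8 eV.

Now the energies. Barriers are counted from the complex of the two partners; unless something else is named they are given in electronic energy, in the gas phase, at ωB97M-V/def2-TZVP//B3LYP-D3(BJ)/def2-SVP. Getting both partners into shape is the first cost to write down: the electronic distortion energy of partner B at B3LYP-D3(BJ)/def2-SVP in the gas phase, 8.0 kcal/mol, is smaller than that of partner A, 30.8 kcal/mol. Set against it stands an electronic interaction energy of -35.1 kcal/mol between the two distorted partners at the transition state at B3LYP-D3(BJ)/def2-SVP in the gas phase. For the step as a whole the calculation has a reaction energy of -39.7 kcal/mol in electronic energy between the minima at the two ends of the path at ωB97M-V/def2-TZVP//B3LYP-D3(BJ)/def2-SVP in the gas phase. A second height worth noting is a barrier in electronic energy above the separated molecules at B3LYP-D3(BJ)/def2-SVP in the gas phase that comes to 3.6 kcal/mol. Last comes a barrier in electronic energy above the complex of the two partners at ωB97M-V/def2-TZVP//B3LYP-D3(BJ)/def2-SVP in the gas phase that comes to 18.1 kcal/mol. The blind forecast of 14.0 kcal/mol for the barrier in electronic energy above the complex of the two partners at ωB97M-V/def2-TZVP//B3LYP-D3(BJ)/def2-SVP in the gas phase came out 4.1 kcal/mol too low.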